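The drawn structures come first: `CN1C(=O)[C@H](CC[OH:7])COC12C=CC(=O)C=C2.Cn1cc[n+:4]([C:5](C)=O)c1.CC(C)C(=O)[O-:6]>>CN1C(=O)[C@H](CC[O:7][C:5](C)=O)COC12C=CC(=O)C=C2.CC(C)C(=O)[OH:6].Cn1cc[n:4]c1`

Three species stand on the left. The substrate carries a side chain with a hydroxyl group at its tip, O7 bearing H7. The acetyl methylimidazolium has its positive charge in the ring, and its acetyl carbon C5 is bonded to the ring nitrogen N4. The isobutyrate has its negative charge on O6. On the right, O7 is bonded to C5, the former H7 sits on O6, and the ring has lost C5 and is neutral.

The drawing shows an acyl transfer from an acyl imidazolium ion to an alcohol, with a carboxylate taking the proton.

What should the barrier and the two forming bonds look like? The forecaster had the drawings, the changing bonds, the method and the questions, but no number.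

The forecaster reasoned that the positively charged ring would make C5 very electrophilic. It reasoned that a primary alcohol would be a weak nucleophile until deprotonated. The forecaster judged that the activated electrophile and the base in place should ease the attack. It expected some cost from bending the acetyl group out of plane. It expected further cost from partly losing the ion-pair geometry.

The forecaster reasoned that a carboxylate would be a much weaker base than an alkoxide. It expected H7 to transfer in concert with the attack. It reasoned that developing positive charge on O7 would make H7 increasingly acidic. It expected a short H7-O6 distance because the base should be strongly bound to the hydroxyl group beforehand. It expected the forming O7-C5 bond to be long compared with a finished bond.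

How high is the barrier?

Coordinates and energies stem from the neural network potential OrbMol v2. The potential imitates ωB97M-V with def2-TZVPD. Electronic energies were corrected by a small network trained on related steps at the potential's target DFT level. Throughout, numbers mean gas-phase electronic energy, counted from the reactant-side minimum; at the reactant end the molecules form a single complex. The step as drawn carries a reaction energy that comes to -19.1 kcal/mol, from one end of the path to the other, the products staying together as one complex. In the computed structures it faces a 10.7 kcal/mol barrier. The blind forecast of 10.0 kcal/mol for the barrier lies 0.7 kcal/mol under the calculated value. A single arrangement and conformer of the partners was followed, and a lower one is not ruled out.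

And the two bonds that break? Bond orders are Wiberg values, taken from GFN2-xTB. Between C5 and N4 the computation shows a C5-N4 separation of 1.46 Å in the path's first minimum and a C5-N4 distance of 1.55 Å at the transition state. The same bond carries a C5-N4 bond order of 0.77. The hydroxyl group shows O7-H7 measuring 0.98 Å in the path's first minimum and an O7-H7 distance of 1.17 Å in the transition structure. Its bond to H7 carries an O7-H7 bond order of 0.45.

Now the bond that forms at C5. The optimised structures give O7-C5 measuring 1.35 Å at the path's end. The saddle point carries an O7-C5 bond order of 0.47. Computed, the pair O7 and C5 shows O7-C5 at 1.78 Å at the saddle point. The guess of 1.75 Å for O7-C5 is 0.03 Å shorter than the calculated value.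

The remaining question is the bond that H7 makes to O6. The calculation yields an H7-O6 distance of 0.98 Å at the end of the path. The saddle point has an H7-O6 bond order of 0.38. For the same pair of atoms the optimised structure shows H7-O6 measuring 1.25 Å at the saddle point. The guess of 1.25 Å for H7-O6 is exactly the calculated value. The electronic energies contain no zero-point energy, while a hydrogen moves in this step. The path ends with the imidazole off the carbon, and a shallow adduct in between cannot be ruled out at the reference level.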